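In `C[S@:8]([CH2:3][C:4](Cl)=[CH2:2])=[N:6]C(=O)c1ccccc1Cl>>C[S:8][N:6](C(=O)c1ccccc1Cl)[CH2:2][C:4](Cl)=[CH2:3]`, the sulfur S8 on the left carries three groups: a methyl group, the methylene carbon C3, and N6 through a double bond. N6 in turn bears the carbonyl of a benzoyl group, whose ring has a chlorine next to the carbonyl carbon. C3 is joined to C4, which holds a chlorine of its own and a double bond to the methylene end C2.

What must change can be read from the two sides. N6 and C2 are apart on the left and bonded on the right, so C2-N6 forms. S8 and C3 are bonded on the left and apart on the right, so C3-S8 breaks. Along the three-carbon chain, C4-C3 rises to a double bond and C2-C4 drops to a single bond; outside it, N6-S8 also drops to a single bond. The methyl group stays on S8, and the chlorine stays on C4. As drawn, from left to right, this step is a [2,3] rearrangement of an allyl sulfilimine to an N-allyl sulfenamide.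

The saddle point of this step and the minima on both sides were optimised at B3LYP-D3(BJ)/def2-SVP in gas phase, and every other level here is a single point on those geometries. How high is the barrier at the level of the geometry, and what do the other two levels give? In what comes next, energies are given in electronic energy at B3LYP-D3(BJ)/def2-SVP in the gas phase and a barrier is counted from the reactant at its lowest located minimum, unless something else is named. The step has a barrier that comes to 10.3 kcal/mol in electronic energy above the reactant at its lowest located minimum at B3LYP-D3(BJ)/def2-SVP in the gas phase.

Next in line is the same basis set with the dispersion term left off, and the single point there yields a barrier that comes to 14.3 kcal/mol in electronic energy above the reactant at its lowest located minimum at B3LYP/def2-SVP//B3LYP-D3(BJ)/def2-SVP in the gas phase. The last level keeps the dispersion term and takes the other basis set, and it yields a barrier that comes to 14.6 kcal/mol in electronic energy above the reactant at its lowest located minimum at B3LYP-D3(BJ)/def2-TZVP//B3LYP-D3(BJ)/def2-SVP in the gas phase.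

Now the reaction energies, in the same order of levels. For the passage from the reactant to the product, the level of the geometry yields a reaction energy that comes to -30.0 kcal/mol in electronic energy between the reactant and the product, each at its lowest located minimum at B3LYP-D3(BJ)/def2-SVP in the gas phase. The same basis set with the dispersion term left off yields a reaction energy that comes to -27.4 kcal/mol in electronic energy between the reactant and the product, each at its lowest located minimum at B3LYP/def2-SVP//B3LYP-D3(BJ)/def2-SVP in the gas phase. The last level yields a reaction energy that comes to -21.1 kcal/mol in electronic energy between the reactant and the product, each at its lowest located minimum at B3LYP-D3(BJ)/def2-TZVP//B3LYP-D3(BJ)/def2-SVP in the gas phase.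

How far does the barrier at each level stand from the barrier at the level of the geometry? For the dispersion term, at B3LYP-D3(BJ)/def2-SVP, in electronic energy, the D3(BJ) dispersion term lowers the barrier, counted from the reactant at its lowest located minimum, by 4.0 kcal/mol. As for the basis set, from B3LYP-D3(BJ)/def2-SVP to B3LYP-D3(BJ)/def2-TZVP//B3LYP-D3(BJ)/def2-SVP the barrier, counted from the reactant at its lowest located minimum, rises by 4.3 kcal/mol; both barriers are in electronic energy in the gas phase. Outside that comparison, ωB97M-V/def2-TZVP, which benchmarks usually find more accurate, gives this step a barrier of 22.0 kcal/mol and a reaction energy of -22.1 kcal/mol on the same geometries.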